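`C[NH:9][NH:4][CH:1](O)[CH2:5]C`

Three bonds carry this step: C1-C5 breaks, N9-H9 breaks, and C5-H9 forms. In the reactant `C[NH:9][NH:4][CH:1](O)[CH2:5]C` the carbon C1 bears a hydroxyl group, the ethyl group that begins at C5, and the nitrogen N4; N4 is in turn bonded to N9, which holds a methyl group and the hydrogen H9. The hydrogen therefore has to pass from N9 to C5 across the chain N9, N4, C1 while the ethyl group leaves C1. What comes out is ethane, `C[CH3:5]`, and the fragment `C/[N:9]=[NH+:4]\[CH-:1]O`, drawn with a positive formal charge on N4, a negative one on C1, and a double bond between N9 and N4.

The whole reaction reads `C[NH:9][NH:4][CH:1](O)[CH2:5]C>>C/[N:9]=[NH+:4]\[CH-:1]O.C[CH3:5]`. The saddle point and the minima on both sides of it were optimised at B3LYP-D3(BJ)/def2-SVP, and every other level treated below is a single point on those structures. Two questions are open for this case. How high is the barrier for expelling ethane in this way? And how far does that number depend on the level at which it is evaluated?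

A convention is needed before any energy is quoted: what follows is electronic energy at B3LYP-D3(BJ)/def2-SVP in the gas phase wherever nothing else is named, with each barrier counted from the minimum at the reactant end of the path. For the barrier, with the saddle point and the minima on both sides kept as optimised at B3LYP-D3(BJ)/def2-SVP, the barrier in electronic energy above the minimum at the reactant end of the path in the gas phase comes to 63.1 kcal/mol at B3LYP-D3(BJ)/def2-SVP, 63.3 kcal/mol at B3LYP/def2-SVP, 71.0 kcal/mol at M06-2X/def2-TZVP and 70.8 kcal/mol at ωB97M-V/def2-TZVP.

The reaction energies form a separate series. At the level of the geometries the calculation gives a 24.1 kcal/mol reaction energy in electronic energy between the minima at the two ends of the path at B3LYP-D3(BJ)/def2-SVP in the gas phase. With the dispersion term left out there is a 22.2 kcal/mol reaction energy in electronic energy between the minima at the two ends of the path at B3LYP/def2-SVP//B3LYP-D3(BJ)/def2-SVP in the gas phase. The next level yields a 29.9 kcal/mol reaction energy in electronic energy between the minima at the two ends of the path at M06-2X/def2-TZVP//B3LYP-D3(BJ)/def2-SVP in the gas phase, and the remaining one a 30.7 kcal/mol reaction energy in electronic energy between the minima at the two ends of the path at ωB97M-V/def2-TZVP//B3LYP-D3(BJ)/def2-SVP in the gas phase.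

The shifts against the level of the geometries can then be set out in the same order. As for the dispersion term, at B3LYP-D3(BJ)/def2-SVP, in electronic energy, the D3(BJ) dispersion term moves the barrier, counted from the minimum at the reactant end of the path, by 0.2 kcal/mol, which counts as about the same. In electronic energy in the gas phase, the change from B3LYP-D3(BJ)/def2-SVP to M06-2X/def2-TZVP//B3LYP-D3(BJ)/def2-SVP raises the barrier, counted from the minimum at the reactant end of the path, by 7.9 kcal/mol. In electronic energy in the gas phase, the change from B3LYP-D3(BJ)/def2-SVP to ωB97M-V/def2-TZVP//B3LYP-D3(BJ)/def2-SVP raises the barrier, counted from the minimum at the reactant end of the path, by 7.8 kcal/mol.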